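`C=C/[CH:9]=[N+:8](/C)[O-:1].COC[C:7]#[CH:2]`

The ring in which the bonds change has five atoms: C9, N8 and O1 come from one molecule, C7 and C2 from the other. The nitrone `C=C/[CH:9]=[N+:8](/C)[O-:1]` supplies the chain of three atoms C9, N8 and O1. In this chain C9 is double-bonded to N8, and N8 is single-bonded to O1; N8 carries the formal positive charge and O1 the formal negative charge. A methyl group sits on N8. C9 carries one hydrogen and a vinyl group, whose own double bond lies outside the five reacting atoms. The alkyne `COC[C:7]#[CH:2]` supplies C7 and C2, joined by a triple bond. C2 is the terminal carbon and carries one hydrogen. C7 is the substituted carbon and carries a methoxymethyl group, attached through its methylene carbon, which stands between C7 and the ether oxygen of that group. The whole change is written `C=C/[CH:9]=[N+:8](/C)[O-:1].COC[C:7]#[CH:2]>>C=C[C@H:9]1[N:8](C)[O:1][C:7](COC)=[CH:2]1`. In this step C9-C2 forms between the carbon of the nitrone and the terminal carbon of the alkyne, and O1-C7 forms between the oxygen of the nitrone and the substituted carbon of the alkyne; in the same step C9-N8 drops to a single bond and C2-C7 drops to a double bond. The product `C=C[C@H:9]1[N:8](C)[O:1][C:7](COC)=[CH:2]1` is a neutral five-membered ring, running O1, N8, C9, C2, C7 and back to O1, with no formal charges left. The methyl group stays on N8, now a ring nitrogen. The vinyl group stays on C9, whose four neighbours are now hydrogen, the vinyl group, N8 and C2, which makes C9 a stereocentre. The methoxymethyl group stays on C7, the ring carbon bonded to O1, and the hydrogen stays on C2.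

For this reaction's class there is a card, counted over 34 reactions that we computed ourselves; as drawn, each is a 1,3-dipolar cycloaddition of a nitrone to an alkyne, and each has a path that joins its two ends; all of them are computed here along the path that bonds the substituted carbon of the alkyne to the oxygen end of the dipole, and vary in the group on the nitrone's carbon and in the group on the triple bond. The level is ωB97M-V/def2-TZVP//B3LYP-D3(BJ)/def2-SVP in the gas phase, the energies are electronic, and a barrier counts from the separated molecules. On the card the middle eight tenths of the barriers run from 8.3 kcal/mol to 14.9 kcal/mol, around a median of 10.7 kcal/mol. With each member left out in turn, the median of the others misses its barrier by 1.8 kcal/mol on the mean and comes within two kcal/mol for 65% of them. The card's estimate for this reaction, made without it, comes to 10.7 kcal/mol. Calculated, the barrier is 12.7 kcal/mol. Among the card's barriers this one lies inside the span that holds eight of ten. The estimate missed by 2.0 kcal/mol, too low; that is about as large as the card's mean error of 1.8 kcal/mol. At the saddle point, C9-C2 measures 2.05 Å to 2.23 Å in eight of ten of the card's reactions, 2.17 Å by the card's estimate and 2.17 Å in the calculation; O1-C7 measures 2.03 Å to 2.27 Å in eight of ten of the card's reactions, 2.11 Å by the card's estimate and 2.08 Å in the calculation. The saddle point is early, judged by how far the bond changes have come.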